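`CC(C)[C:7](=[O:6])[CH:8]=[C:1]=[O:2].C[C:3]#[CH:5]`

Notes to self on one saddle point and its many barriers. An isopropyl group sits on C7, the carbonyl carbon that carries O6. C7 is joined to C8, which bears one hydrogen, and C8 is double-bonded to the ketene carbon C1, which carries O2. In the alkyne, C3 bears the methyl group and C5 bears the terminal hydrogen. The reaction as drawn: `CC(C)[C:7](=[O:6])[CH:8]=[C:1]=[O:2].C[C:3]#[CH:5]>>CC(C)[c:7]1[o:6][cH:5][c:3](C)[c:1](=[O:2])[cH:8]1`. Two bonds form, O6-C5 and C1-C3. C7-C8 rises to a double bond, while O6-C7 and C8-C1 each drop to a single bond and C3-C5 drops from a triple to a double bond. As drawn, from left to right, this step is a [4+2] cycloaddition of an alpha-oxoketene with an alkyne to a 4H-pyran-4-one.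

How high is this step? Which kind of energy belongs in the answer, and from which zero does the count start? The level is ωB97M-V/def2-TZVP//B3LYP-D3(BJ)/def2-SVP in the gas phase and the energies are given in electronic energy, unless something else is named; a barrier is counted from the separated molecules. On that convention the saddle point sits at a barrier in electronic energy above the separated molecules at ωB97M-V/def2-TZVP//B3LYP-D3(BJ)/def2-SVP in the gas phase that comes to 25.3 kcal/mol.

Now the ladder of energies, one rung at a time. Zero-point energy is the vibrational energy that a molecule keeps even at the bottom of its potential well. With that term in, the saddle point carries a barrier in electronic energy with zero-point energy above the separated molecules at ωB97M-V/def2-TZVP//B3LYP-D3(BJ)/def2-SVP in the gas phase that comes to 26.6 kcal/mol. The next rung is a barrier in enthalpy above the separated molecules at ωB97M-V/def2-TZVP//B3LYP-D3(BJ)/def2-SVP in the gas phase that comes to 26.1 kcal/mol. What happens on the step to free energy? The calculation has a barrier in free energy (harmonic, 1 atm) above the separated molecules at ωB97M-V/def2-TZVP//B3LYP-D3(BJ)/def2-SVP in the gas phase that comes to 36.9 kcal/mol. How does the treatment of low modes enter? That variant lands on a barrier in free energy (low modes after Grimme, 1 atm) above the separated molecules at ωB97M-V/def2-TZVP//B3LYP-D3(BJ)/def2-SVP in the gas phase that comes to 37.9 kcal/mol. And the standard state? The switch brings a barrier in free energy (harmonic, 1 M) above the separated molecules at ωB97M-V/def2-TZVP//B3LYP-D3(BJ)/def2-SVP in the gas phase that comes to 35.0 kcal/mol, and beside it a barrier in free energy (low modes after Grimme, 1 M) above the separated molecules at ωB97M-V/def2-TZVP//B3LYP-D3(BJ)/def2-SVP in the gas phase that comes to 36.0 kcal/mol.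

So far every count has started at the separated molecules. The two partners also form a complex, and that minimum at the reactant end of the path is a starting point of its own. The same saddle point then carries a barrier in electronic energy above the complex of the two partners at ωB97M-V/def2-TZVP//B3LYP-D3(BJ)/def2-SVP in the gas phase that comes to 28.3 kcal/mol. On the free-energy side the computed value is a barrier in free energy (harmonic, 1 atm) above the complex of the two partners at ωB97M-V/def2-TZVP//B3LYP-D3(BJ)/def2-SVP in the gas phase that comes to 31.6 kcal/mol. How far apart do the two zeros lie? Counted from the complex of the two partners the barrier in electronic energy at B3LYP-D3(BJ)/def2-SVP in the gas phase is 4.4 kcal/mol higher than counted from the separated molecules. Keep basis-set superposition in mind: with a double-zeta basis, partners that sit close use each other's basis functions, so the complex and the saddle point both come out a few kcal/mol too low relative to the separated molecules.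

Where does the step lead? The path shows a reaction energy of -58.5 kcal/mol in electronic energy between the minima at the two ends of the path at B3LYP-D3(BJ)/def2-SVP in the gas phase. The step carries a reaction energy of -53.8 kcal/mol in electronic energy between the minima at the two ends of the path at ωB97M-V/def2-TZVP//B3LYP-D3(BJ)/def2-SVP in the gas phase.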